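Let us read the drawing first: `C(Oc1[c:4]c(ncn1)O[C@H]1[C@@H](C(C)(Oc2c1cc(C#N)cc2)C)O)[CH:8]=[CH2:1]>>CC1(Oc2ccc(C#N)cc2[C@H]([C@@H]1O)Oc1[c:4]2c(ncn1)OC[CH:8][CH2:1]2)C`. C4 is a ring carbon of the pyrimidine, it bears the radical, and it sits between the two ring carbons that carry oxygen. C1 is the terminal methylene of the allyl group. Its neighbour C8 carries the methylene bound to the ether oxygen. We need one new bond: C1-C4 forms, and C1-C8 falls to a single bond. In the product the radical stands on C8.

What happens here is an attack of an aryl radical on an allyl group that closes a six-membered ring.

The forecaster reasoned that an aryl-type radical on an electron-poor ring should be very reactive. It argued that trading this radical and an alkene pi bond for a strong new carbon-carbon bond would release much energy, so the transition state should be early. The main cost was thought to lie in the tether. The forecaster expected the link of oxygen, methylene and C8 to bend so that C1 could reach C4 in the plane of the ring. It judged that this bending would put the barrier above that of an intermolecular addition. The forecaster also reasoned that an early transition state should leave the forming bond long, and that the tether might compress it slightly.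

Now for the geometries. The alkene of the reactant has C1-C8 of length 1.32 Å in the path's first minimum. Next on the board, the optimised structure shows a C1-C4 distance of 2.28 Å at the transition state, alongside C1-C8 measuring 1.35 Å at the transition state. The forecast of 2.35 Å for C1-C4 is 0.07 Å longer than the calculated value. On the right of the board we find C1-C4 of length 1.50 Å at the product end and C1-C8 measuring 1.48 Å at the path's product end.

How high is the climb? Barriers start from the path's first minimum, as gas-phase electronic energy. OrbMol v2 (a neural network potential) supplied geometries and energies. For this step we arrive at a barrier of 7.2 kcal/mol. The blind guess of 7.0 kcal/mol for the barrier lies 0.2 kcal/mol under the calculated value. The barrier belongs to a single starting conformer.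

And the energy balance? Last on our board comes a -44.3 kcal/mol reaction energy, between the minima at either end. The potential stands in for ωB97M-V in def2-TZVPD.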